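Question: in `CN(N)/N=[CH:5]/[OH:7]>>CN(N)N=[C:5]=[O:7].[H][H]`, which has come furthest in bond order at the transition state: the bond between oxygen and hydrogen in the hydroxyl group, the bond between the neighbouring carbon and its hydrogen, or the new bond between the two hydrogens?

Answer. The reactant `CN(N)/N=[CH:5]/[OH:7]` has a carbon, double-bonded to nitrogen, that bears a hydrogen and a hydroxyl group. The products are `CN(N)N=[C:5]=[O:7]` and `[H][H]`. H7-H5 forms, while C5-H5 and O7-H7 break. For the hydrogen molecule and its partner, the product end of the path is one complex in which the product molecules lie side by side.

The Wiberg bond orders (IAO basis, at B3LYP-D3(BJ)/def2-SVP) of the bonds that change, each at the reactant end of the path, at the transition state and at the product end: H7-H5 0.00, 0.29, 0.98; C5-H5 0.91, 0.38, 0.00; O7-H7 0.85, 0.24, 0.00; C5-O7 1.10, 1.38, 1.91.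

O7-H7 is the bond of the hydroxyl group, and H7-H5 joins the hydroxyl hydrogen to the hydrogen on carbon; among the bonds that form or break the one furthest along at the transition state is O7-H7, which breaks, at 72% of its change in bond order; the one least far along is H7-H5, which forms, at 30%.

Atom by atom, the IAO charge, at B3LYP-D3(BJ)/def2-SVP, in e at the reactant end of the path, the transition state, the product end: H5 0.10, -0.05, 0.01; C5 0.22, 0.38, 0.50; O7 -0.44, -0.49, -0.33; H7 0.36, 0.33, -0.02.

H5 is the hydrogen drawn on the carbon next to the hydroxyl oxygen, and among the named atoms H5 has become more negative by 0.15 e on the way to the transition state, more than any other. C5 is the carbon between the imine nitrogen and the hydroxyl oxygen, and on the way to the transition state C5 has become more positive by 0.16 e: the largest such shift among the named atoms. Of the whole shift in charge on the named atoms the larger part lies after the transition state. The Wiberg orders of an atom's own changing bonds, summed at the reactant end of the path, then at the transition state, then at the product end: H5 (H7-H5 and C5-H5): 0.91, 0.67, 0.98, with its lowest value at the transition state; C5 (C5-H5 and C5-O7): 2.01, 1.76, 1.91, with its lowest value at the transition state.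

For the departure of H7 and H5 through the four-membered ring of reacting atoms the calculation gives an 82.8 kcal/mol barrier in electronic energy above the minimum at the reactant end of the path at ωB97M-V/def2-TZVP//B3LYP-D3(BJ)/def2-SVP in the gas phase.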